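`CS[C:1]1=[C:10](C)[C@H:8]2[O:4][C:9](=O)[C@:7]1(Cl)[CH:6]=[CH:2]2>>O=[C:9]=[O:4].CS[c:1]1[c:7](Cl)[cH:6][cH:2][cH:8][c:10]1C`

`C[C:10]1=[C:1](c2ccccc2)[C@:7]2(Cl)[C:9](=O)[O:4][C@H:8]1[CH:2]=[CH:6]2>>O=[C:9]=[O:4].C[c:10]1[cH:8][cH:2][cH:6][c:7](Cl)[c:1]1-c1ccccc1`

One class holds both reactions shown: taken from left to right as drawn, either one is a retro-Diels-Alder loss of carbon dioxide from the bicyclic adduct of a 2-pyrone and an alkyne.

Both reactions share one skeleton on the left-hand side: a single bicyclic molecule whose bridgehead carbons C7 and C8 are linked by three two-atom bridges. These are C1 and C10, joined by a double bond; C6 and C2, joined by a double bond; and the carbonyl carbon C9 with the ring oxygen O4. C7 bears chlorine, C8 bears hydrogen and C10 bears a methyl group. The right-hand side of each reaction holds two molecules: carbon dioxide, which contains C9 and O4, and a substituted benzene whose ring consists of C1, C10, C8, C2, C6 and C7. Two bonds break, C7-C9 and C8-O4, and no new bond joins atoms that stand apart on the left. O4-C9 rises to a double bond. C7-C6, C7-C1, C2-C8 and C8-C10 gain double-bond character as bonds of the benzene ring, which also takes in C6-C2 and C1-C10, drawn double on the left. The one group that is changed stands on C1: a methylthio group, attached through sulfur, in the methylthio member, and a phenyl group, attached through a ring carbon, in the phenyl member. On the left-hand side C1 is an end of the C1-C10 double bond and lies next to C7, whose bond to C9 breaks; it is two bonds from C8, whose bond to O4 breaks. On the right-hand side the group stands on the ring carbon C1, between C7 with its chlorine and C10 with its methyl group.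

A reaction energy is, for both members, the difference between the separate, relaxed molecules of the two sides, left-hand side subtracted from right-hand side; lower means more negative or less positive, and a lower member is named only where the two differ by more than 1.0 kcal/mol; only the kind of energy changes; level and medium stay B3LYP-D3(BJ)/def2-SVP and the gas phase; the same structures, optimised at B3LYP-D3(BJ)/def2-SVP, are used for both kinds of energy, and the harmonic frequencies come from that level; free energy is meant at 298.15 K, with each molecule as an ideal gas at 1 atm; two product molecules have more free motion than the one reactant had, and only the free energy counts that gain of entropy.

The methylthio member has a reaction energy of -47.8 kcal/mol in electronic energy, the phenyl member one of -48.5 kcal/mol, 0.7 kcal/mol from each other: no lower member is named.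

In free energy the methylthio member shows a reaction energy of -61.3 kcal/mol, the phenyl member one of -63.0 kcal/mol: a difference of 1.7 kcal/mol, and the phenyl member lies lower.

On paper, the phenyl member's reaction forwards and the methylthio member's backwards add up to an exchange, whose energy is the phenyl member's reaction energy less the methylthio member's.

From electronic energy to free energy, -13.5 kcal/mol is the shift of the methylthio member's reaction energy and -14.5 kcal/mol that of the phenyl member's; with its sign, the difference is -0.7 kcal/mol before and -1.7 kcal/mol after the change, 1.0 kcal/mol apart.

From 245 reactions of this class 326 pairs were formed and counted: the median sizes are 13.4 kcal/mol for the shift of a reaction energy and 0.4 kcal/mol for the change of a difference; in eight pairs out of ten the change stays at 0.8 kcal/mol or less; for the 247 pairs that can be ranked in electronic energy, the ranking in free energy is the same in 213, reversed in none and too close to call in 34; the pairs counted for the class include this pair.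

On a further pair from this class, no correction is applied: the difference in electronic energy is taken over in free energy, and eight times out of ten that misses by 0.8 kcal/mol or less; the lower member stays the lower in 213 of 247 pairs that can be ranked; a difference changes by 0.4 kcal/mol in the median, a reaction energy on its own shifts by 13.4 kcal/mol: at least twice as much; agreement between the two settings is counted; the accuracy of the harmonic treatment is a separate matter.

This pair: a change of 1.0 kcal/mol in the difference, outside the 0.8 kcal/mol that covers eight pairs in ten; and a ranking is possible in free energy (the phenyl member lower) but not in electronic energy.

How often such an estimate holds was counted on some computed cases of the class; for further cases it may hold less often.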